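Which bonds have to be made and broken in `C/[N:3]=[C:9](\c1ccccc1)[O:7][c:2]1ccccc1>>C[N:3]([C:9](c1ccccc1)=[O:7])[c:2]1ccccc1`, and what does the barrier of this step come to? As drawn, from left to right, this step is a Chapman rearrangement. C2-N3 forms and C2-O7 breaks. C2 is the ring carbon through which a phenyl group is attached, and it passes from O7 to N3. That ring is a six-membered benzene ring as drawn. The reactant is an imidate: C9 carries a phenyl group of its own, a double bond to N3 and a single bond to O7, while N3 bears a methyl group and has two carbon partners. The reacting atoms make an open chain in the order C2, O7, C9, N3, with C2 at one end and N3 at the other, and the new bond joins these two ends. C9-N3 drops to a single bond. O7-C9 rises to a double bond. The product is an amide: C9 is now a carbonyl carbon with O7 as its oxygen, and N3 has three carbon partners, namely the methyl carbon, C2 and C9. O7 is left with C9 as its one bonded neighbour. Neither structure carries a formal charge, and both contain the same atoms. The level is B3LYP-D3(BJ)/def2-SVP throughout, and the kind of energy is electronic; the geometries are those optimised in the gas phase, and a solvent model enters by single-point energies on them; barriers are heights above the reactant at its lowest located minimum. In the gas phase this step's barrier is 39.3 kcal/mol; in a conductor-like polarizable continuum model of acetonitrile it is 37.8 kcal/mol: a change of -1.5 kcal/mol. With 151 steps of this class counted, eight of ten shifts lie from -3.5 kcal/mol to -1.1 kcal/mol, around a median of -2.1 kcal/mol; this step, itself counted, lies within that span. When a further step of the class is taken up, the estimate of the barrier in the conductor-like model of acetonitrile is the value in the gas phase less 2.1 kcal/mol, plus or minus 1.4 kcal/mol (so far does the span reach from its median); the margin speaks of the shift alone and leaves open whether the continuum model is right; more than half of the median shift is margin here (1.4 kcal/mol of 2.1 kcal/mol): the direction carries to a further step, the size much less so. Taking this step as the case, 39.3 kcal/mol less 2.1 kcal/mol is 37.2 kcal/mol; the barrier computed in the conductor-like model of acetonitrile is 37.8 kcal/mol, so that 0.6 kcal/mol lies between the two, inside the margin; with nothing taken off the gap would be 1.5 kcal/mol.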